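Bonds to make and break, read off `C=C/[CH:7]=[N+:2](/C)[CH2-:3].COCC[C:5]#[CH:8]>>C=C[C@@H:7]1[N:2](C)[CH2:3][C:5](CCOC)=[CH:8]1`: C7-C8 and C3-C5 form, and no bond breaks outright. The step drawn here, read from left to right, is a 1,3-dipolar cycloaddition of an azomethine ylide to an alkyne. The ylide is `C=C/[CH:7]=[N+:2](\[CH2-:3])C`. N2 carries the formal positive charge and a methyl group, and it is double-bonded to C7, a carbon with one hydrogen and a vinyl group. C3 is the methylene end and has the formal negative charge. The alkyne is `[CH:8]#[C:5]CCOC`, a terminal one: C8 has a hydrogen, and C5 bears the methoxyethyl chain. C7-N2 drops to a single bond, and the C8-C5 triple bond drops to a double bond. The product `C=C[C@H:7]1[CH:8]=[C:5](CCOC)[CH2:3][N:2]1C` has no formal charges. Its five-membered ring runs N2, C3, C5, C8, C7, with the methoxyethyl chain on the ring carbon next to the methylene carbon. C7 is a stereocentre in the product, drawn with one configuration. A barrier is counted from the separated molecules; every barrier here is an electronic energy at B3LYP-D3(BJ)/def2-SVP; a solvent model enters by single points alone, on the geometries optimised in the gas phase. This step's barrier stands at 2.1 kcal/mol in the gas phase and at 4.4 kcal/mol in a conductor-like polarizable continuum model of acetonitrile; the shift with the change of medium is +2.3 kcal/mol. Across the 208 steps counted in this class, the shift of the barrier has +2.6 kcal/mol as its median and +1.9 kcal/mol to +3.3 kcal/mol as the span of eight in ten; this step, itself counted, lies within that span. Where a further step of this class comes in, the class's rule gives that step's barrier in the conductor-like model of acetonitrile as the one in the gas phase plus 2.6 kcal/mol; the margin that goes with the estimate is 0.7 kcal/mol, the farthest that the span runs from its median; the margin tells how well the one medium's barrier can stand in for the other's, nothing on the continuum model's accuracy. For the step at hand, 2.1 kcal/mol plus 2.6 kcal/mol gives 4.7 kcal/mol, and the calculation in the conductor-like model of acetonitrile has 4.4 kcal/mol, so that 0.3 kcal/mol lies between the two, inside the margin; with nothing added the gap would be 2.3 kcal/mol.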